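`COC(=O)[N-:4]/[N+:5](C)=[N:3]/C.[CH:9]#[CH:7]`

Notes to self on this step. Bonds to make: N3-C9 and N4-C7. Nothing on the drawing breaks outright. N3-N5 drops to a single bond, and C9-C7 is drawn triple in acetylene, `[CH:9]#[CH:7]`, and double in the product.

Now the partners. In `C/[N:3]=[N+:5](\C)[N-:4]C(=O)OC` the three nitrogens form a chain, N4 to N5 to N3. N4 carries the ester group and the formal minus charge, N5 carries a methyl group and the formal plus charge, and N3 carries the other methyl group. The product is `COC(=O)[N:4]1[CH:7]=[CH:9][N:3](C)[N:5]1C`, a five-membered ring of N4, N5, N3, C9 and C7. In it C9 is bonded to N3 and C7 to N4, and each of the two carbons keeps its hydrogen. The ester group stays on N4, and both methyl groups stay where they were.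

At the saddle point the reacting atoms form a ring of five atoms. That saddle point and the minima on both sides were optimised at B3LYP-D3(BJ)/def2-SVP, in the gas phase. Every other level in these notes is a single point on those geometries, with nothing reoptimised.

Open questions for this one saddle point: how high is the barrier, and how far does that number differ from level to level? How far does the reaction energy differ on the same geometries?

Convention for these notes: barriers are counted from the separated molecules; unless something else is named they are given in electronic energy, in the gas phase, at B3LYP-D3(BJ)/def2-SVP.

Shifts come first, taking the levels by their names: basis set changed, then functional name changed, then both. With the basis set changed, set against B3LYP-D3(BJ)/def2-SVP, B3LYP-D3(BJ)/def2-TZVP//B3LYP-D3(BJ)/def2-SVP raises the barrier, counted from the separated molecules, by 4.2 kcal/mol, both in electronic energy in the gas phase. With the functional name changed and the basis set kept, set against B3LYP-D3(BJ)/def2-SVP, PBE0-D3(BJ)/def2-SVP//B3LYP-D3(BJ)/def2-SVP lowers the barrier, counted from the separated molecules, by 1.3 kcal/mol, both in electronic energy in the gas phase. With both changed, set against B3LYP-D3(BJ)/def2-SVP, M06-2X/6-311+G(d,p)//B3LYP-D3(BJ)/def2-SVP raises the barrier, counted from the separated molecules, by 3.6 kcal/mol, both in electronic energy in the gas phase.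

Now the barriers themselves, in the same order, beginning from the geometry's own level. The step starts from a 6.7 kcal/mol barrier in electronic energy above the separated molecules at B3LYP-D3(BJ)/def2-SVP in the gas phase. The basis set change gives an 11.0 kcal/mol barrier in electronic energy above the separated molecules at B3LYP-D3(BJ)/def2-TZVP//B3LYP-D3(BJ)/def2-SVP in the gas phase. Next stands a 5.5 kcal/mol barrier in electronic energy above the separated molecules at PBE0-D3(BJ)/def2-SVP//B3LYP-D3(BJ)/def2-SVP in the gas phase. Last in the row comes a 10.3 kcal/mol barrier in electronic energy above the separated molecules at M06-2X/6-311+G(d,p)//B3LYP-D3(BJ)/def2-SVP in the gas phase.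

Then the two ends of the step, the ring against acetylene and its partner apart. The geometry's own level has a reaction energy in electronic energy between the separate, relaxed molecules of the two sides at B3LYP-D3(BJ)/def2-SVP in the gas phase that comes to -65.0 kcal/mol. Next to it stands a reaction energy in electronic energy between the separate, relaxed molecules of the two sides at B3LYP-D3(BJ)/def2-TZVP//B3LYP-D3(BJ)/def2-SVP in the gas phase that comes to -56.2 kcal/mol. After that comes a reaction energy in electronic energy between the separate, relaxed molecules of the two sides at PBE0-D3(BJ)/def2-SVP//B3LYP-D3(BJ)/def2-SVP in the gas phase that comes to -73.7 kcal/mol. The row closes with a reaction energy in electronic energy between the separate, relaxed molecules of the two sides at M06-2X/6-311+G(d,p)//B3LYP-D3(BJ)/def2-SVP in the gas phase that comes to -63.4 kcal/mol.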